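In `COC(OC)/[CH:9]=[CH:5]\[CH:8]=[CH:4]/[CH:1]=[C:2]=O>>COC(OC)[C@@H:9]1[CH:5]=[CH:8][CH:4]=[CH:1][C:2]1=O`, the carbon bonded to C9 bears two methoxy groups and one hydrogen, a dimethyl acetal carbon, and C2, at the other end of the chain, is the central carbon of the ketene, with a double bond to C1 and a double bond to oxygen. The step drawn here, read from left to right, is a six-electron ring closure of a dienylketene to a cyclohexa-2,4-dienone.

The reactant `COC(/[CH:9]=[CH:5]\[CH:8]=[CH:4]/[CH:1]=[C:2]=O)OC` is an open chain of six carbons with the acetal carbon on its end. Starting from that end, C9 and C5 share a double bond, C5 and C8 a single bond, C8 and C4 a double bond, C4 and C1 a single bond, and C1 and C2 the carbon-carbon double bond of the ketene. C9, C5, C8, C4 and C1 each bear one hydrogen, and C2 bears none. Both double bonds inside the chain are drawn cis: across C5-C9 the acetal carbon and C8 stand on the same side, and across C4-C8 the atoms C5 and C1 do. The two methoxy groups stand one atom away from C9, and no bond to them changes.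

One bond forms, C2-C9, between the two ends of the chain, and no bond breaks. In the same step C2-C1, C4-C8 and C5-C9 each drop to a single bond, while C1-C4 and C8-C5 each rise to a double bond. The product `COC(OC)[C@@H:9]1[CH:5]=[CH:8][CH:4]=[CH:1][C:2]1=O` has a new ring of six carbons. In it C2 is a ketone carbon, and C9 is a stereocentre, drawn as one configuration, bearing hydrogen, the acetal carbon, C5 and C2.

Counted from the reactant at its lowest located minimum: electronic energies, gas phase, geometries from B3LYP-D3(BJ)/def2-SVP throughout. From B3LYP-D3(BJ)/def2-SVP to B3LYP-D3(BJ)/def2-TZVP this step's barrier goes from 15.1 kcal/mol to 18.0 kcal/mol: by +2.9 kcal/mol. For that change the class's median is +1.3 kcal/mol over 83 steps computed alike; eight of ten lie between +0.9 kcal/mol and +1.8 kcal/mol; this step lies over the upper end of that span. The barrier at B3LYP-D3(BJ)/def2-SVP with the class's median added came within 0.5 kcal/mol of the barrier at B3LYP-D3(BJ)/def2-TZVP in eight of ten or more of these steps: allow for as much on a next step of the class. For this step the sum did not come within the allowance: 16.4 kcal/mol, 1.6 kcal/mol from its barrier at B3LYP-D3(BJ)/def2-TZVP; taken as it is, the barrier at B3LYP-D3(BJ)/def2-SVP misses that at B3LYP-D3(BJ)/def2-TZVP by 2.9 kcal/mol; this step is itself among the 83 steps counted.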